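In `Br[c:2]1o[cH:3][cH:7][cH:5]1`, C2 carries the bromine and is bonded to the ring oxygen, while C3, on the other side of that oxygen, carries a hydrogen. C5 and C7 lie between them, each with its own hydrogen. In `O=C1C=CC(=O)[CH:6]=[C:9]1Cl`, C9 carries the chlorine and is bonded to a carbonyl carbon, while C6 carries a hydrogen and is bonded to the other carbonyl carbon.

The step as drawn is `Br[c:2]1o[cH:3][cH:7][cH:5]1.O=C1C=CC(=O)[CH:6]=[C:9]1Cl>>O=C1C=CC(=O)[C@@H:6]2[C@:2]3(Br)O[C@@H:3]([CH:7]=[CH:5]3)[C@:9]12Cl`. The new bonds are C2-C6 and C3-C9. C6-C9 drops to a single bond and C5-C7 rises to a double bond.

As drawn, from left to right, this step is a Diels-Alder reaction.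

How high does this step climb, and what becomes of that height when the kind of energy or the level of theory changes? The level is ωB97M-V/def2-TZVP//B3LYP-D3(BJ)/def2-SVP in the gas phase, the energies are given in electronic energy and a barrier is counted from the separated molecules, unless something else is named. On that footing, the step faces a barrier that comes to 18.1 kcal/mol in electronic energy above the separated molecules at ωB97M-V/def2-TZVP//B3LYP-D3(BJ)/def2-SVP in the gas phase.

What does zero-point energy make of this? The saddle point now stands at a barrier that comes to 18.7 kcal/mol in electronic energy with zero-point energy above the separated molecules at ωB97M-V/def2-TZVP//B3LYP-D3(BJ)/def2-SVP in the gas phase.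

And the enthalpy? Here the calculation reports a barrier that comes to 18.3 kcal/mol in enthalpy above the separated molecules at ωB97M-V/def2-TZVP//B3LYP-D3(BJ)/def2-SVP in the gas phase.

Where does the step stand in free energy? The harmonic treatment gives a barrier that comes to 32.5 kcal/mol in free energy (harmonic, 1 atm) above the separated molecules at ωB97M-V/def2-TZVP//B3LYP-D3(BJ)/def2-SVP in the gas phase.

What does the treatment of the low modes do? With that treatment, the step has a barrier that comes to 33.2 kcal/mol in free energy (low modes after Grimme, 1 atm) above the separated molecules at ωB97M-V/def2-TZVP//B3LYP-D3(BJ)/def2-SVP in the gas phase.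

What remains is the choice of reference. The standard state of a free energy for dissolved species is the reference concentration assigned to each of them, stated as a molarity. On this reference, the harmonic treatment gives a barrier that comes to 30.6 kcal/mol in free energy (harmonic, 1 M) above the separated molecules at ωB97M-V/def2-TZVP//B3LYP-D3(BJ)/def2-SVP in the gas phase. The low-mode treatment gives a barrier that comes to 31.3 kcal/mol in free energy (low modes after Grimme, 1 M) above the separated molecules at ωB97M-V/def2-TZVP//B3LYP-D3(BJ)/def2-SVP in the gas phase.

What do other levels give for the same structures? In electronic energy, keeping the structures of the saddle point and of the minima on both sides as B3LYP-D3(BJ)/def2-SVP gave them, the barrier in electronic energy above the separated molecules in the gas phase is 15.1 kcal/mol at B3LYP-D3(BJ)/def2-SVP, 14.5 kcal/mol at B3LYP-D3(BJ)/6-31G(d), 15.4 kcal/mol at M06-2X/6-31G(d), 22.6 kcal/mol at ωB97X-D/def2-TZVP and 18.1 kcal/mol at ωB97M-V/def2-TZVP.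

How does each compare with the level that produced the geometries? For the first pair, going from B3LYP-D3(BJ)/def2-SVP to B3LYP-D3(BJ)/6-31G(d)//B3LYP-D3(BJ)/def2-SVP, in electronic energy in the gas phase, moves the barrier, counted from the separated molecules, by 0.6 kcal/mol: the two values count as about the same. For the second, going from B3LYP-D3(BJ)/def2-SVP to M06-2X/6-31G(d)//B3LYP-D3(BJ)/def2-SVP, in electronic energy in the gas phase, moves the barrier, counted from the separated molecules, by 0.3 kcal/mol: the two values count as about the same. For the third, going from B3LYP-D3(BJ)/def2-SVP to ωB97X-D/def2-TZVP//B3LYP-D3(BJ)/def2-SVP, in electronic energy in the gas phase, raises the barrier, counted from the separated molecules, by 7.5 kcal/mol.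

Where does the step lead? The path ends with a reaction energy that comes to -4.1 kcal/mol in electronic energy between the minima at the two ends of the path at ωB97M-V/def2-TZVP//B3LYP-D3(BJ)/def2-SVP in the gas phase. The geometry's own level has a reaction energy that comes to 3.9 kcal/mol in electronic energy between the minima at the two ends of the path at B3LYP-D3(BJ)/def2-SVP in the gas phase. The transition state computed for this step is the exo one.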